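Bonds to make in `FC(F)(F)[C:4]#[N+:7][S-:6].CN(C)C(=O)[C:3]#[N:9]>>CN(C)C(=O)[c:3]1[s:6][n:7][c:4](C(F)(F)F)[n:9]1`: C4-N9 and S6-C3, with no bond broken outright. The step drawn here, read from left to right, is a 1,3-dipolar cycloaddition of a nitrile sulfide to a nitrile. The nitrile sulfide, `FC(F)(F)[C:4]#[N+:7][S-:6]`, is a short open chain: C4 carries the trifluoromethyl group and is triple-bonded to N7, which holds a formal positive charge, and S6 at the end of the chain holds a formal negative charge. The nitrile, `CN(C)C(=O)[C:3]#[N:9]`, has its C3 bonded to the carbonyl carbon of a dimethylamide group, with two methyl groups on the amide nitrogen, and triple-bonded to N9. C4-N7 and N9-C3 are the triple bonds of the two molecules as drawn, and both become ring bonds in the product, `CN(C)C(=O)[c:3]1[n:9][c:4](C(F)(F)F)[n:7][s:6]1`. What is new in that product is a five-membered ring of one sulfur, two nitrogens and two carbons, with no formal charges. C3 now bears S6, N9 and the dimethylamide group; C4 bears N7, N9 and the trifluoromethyl group. Both barriers are electronic energies in the gas phase, counted from the separated molecules, on geometries from B3LYP-D3(BJ)/def2-SVP. Between B3LYP/def2-SVP and B3LYP-D3(BJ)/def2-SVP this step's barrier moves by -6.2 kcal/mol: from 8.7 kcal/mol to 2.5 kcal/mol. The class's own record, 35 steps computed alike: a median move of -6.5 kcal/mol, eight of ten from -7.0 kcal/mol to -5.7 kcal/mol: this step lies inside that span. Take the barrier at B3LYP/def2-SVP of a next step computed alike and add the median of its class; the barrier at B3LYP-D3(BJ)/def2-SVP should lie within 0.8 kcal/mol of that: in the class itself that held for eight of ten or more of the steps. This step's own barriers, 8.7 kcal/mol at B3LYP/def2-SVP and 2.5 kcal/mol at B3LYP-D3(BJ)/def2-SVP, differ by 6.2 kcal/mol; with the median added the sum reads 2.2 kcal/mol and misses by 0.3 kcal/mol: within the allowance. This step belongs to the 35 steps counted.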